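`Fc1ccccc1[C@H:7]1[CH:8]=[CH:4][CH2:3][N:6]=[N:5]1`

Two bonds have to break: C7-N5 and C3-N6. No pair of atoms that stands unbonded in the reactant ends up bonded, so whatever is made comes from bonds already there. C7-C8 rises to a double bond. C4-C3 rises to a double bond. C8-C4 drops to a single bond. N6-N5 rises to a triple bond.

Written out, the step is `Fc1ccccc1[C@H:7]1[CH:8]=[CH:4][CH2:3][N:6]=[N:5]1>>Fc1ccccc1/[CH:7]=[CH:8]/[CH:4]=[CH2:3].[N:6]#[N:5]`. As drawn, from left to right, this step is a retro-Diels-Alder loss of dinitrogen from a 3,6-dihydropyridazine to a diene.

What can be read off this drawing with certainty? The ring has six members, four carbons and two nitrogens. The fluorophenyl group stands on C7, which also carries one hydrogen, and C3 is a methylene carbon. N5 and N6 share a double bond, and so do C8 and C4. Each bond that breaks joins a ring carbon to a ring nitrogen. With both gone, N5 and N6 leave as a free molecule of dinitrogen, and the carbons C7, C8, C4 and C3 remain as an open chain with a double bond at each end. The fluorophenyl group stays on C7, and nothing in its ring is drawn to change.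

A drawing fixes the bookkeeping and stops there. It gives no height, no position and no timing, and each of those has to be asked for. How high is the transition state? Where on the path does it lie? In how many stages do the bonds change? Where along the path is each breaking bond half changed? And what does the whole path come to in energy?

Any answer needs a convention: energies are given in electronic energy at B3LYP-D3(BJ)/def2-SVP in the gas phase, unless something else is named, and a barrier is counted from the minimum at the reactant end of the path. Likewise, by bond order is meant the Wiberg bond order in the IAO basis.

The pair to watch is C7-N5 and C3-N6, with length and bond order side by side. Looking at these two bonds on the climb, 25% into the stretch of the path in which the bonds change, the electronic energy at B3LYP-D3(BJ)/def2-SVP in the gas phase stands at 6.0 kcal/mol above the minimum at the reactant end of the path; C7-N5 is 1.90 Å long (bond order 0.56), C3-N6 is 1.67 Å long (0.73).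

How high is the crest of this path? The calculation finds a barrier in electronic energy above the minimum at the reactant end of the path at B3LYP-D3(BJ)/def2-SVP in the gas phase that comes to 6.0 kcal/mol. Beside it stands a barrier in electronic energy above the minimum at the reactant end of the path at ωB97M-V/def2-TZVP//B3LYP-D3(BJ)/def2-SVP in the gas phase that comes to 10.3 kcal/mol.

A height alone leaves its place on the path open. Where, then, is the crest? The transition state lies at 27% of the stretch of the path in which the bonds change. A percentage still wants a reading in terms of the bonds: is this position early or late? Judged by how far the bond changes have come, the transition state is early.

The sceptic's next worry is a pause between the two cleavages, with a stage of its own on each side. Does the path break up like that? Along the path the bonds change in one stage. That still leaves each breaking bond to be checked by itself. Taking them one at a time, C7-N5 is half changed at 32% of the stretch of the path in which the bonds change, and C3-N6 is half changed at 41% of that stretch.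

The next place to look is the same pair of bonds, C7-N5 and C3-N6, further on. 50% into the stretch of the path in which the bonds change, the electronic energy at B3LYP-D3(BJ)/def2-SVP in the gas phase stands at 2.2 kcal/mol below the minimum at the reactant end of the path; C7-N5 is 2.13 Å long (bond order 0.24), C3-N6 is 1.96 Å long (0.34).

At 50% of that stretch the path is not yet at its end: the energy there lies 34.4 kcal/mol above the minimum at the product end of the path. The whole path carries a reaction energy in electronic energy between the minima at the two ends of the path at B3LYP-D3(BJ)/def2-SVP in the gas phase that comes to -36.6 kcal/mol.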